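`O=[C:2]1[CH2:8][CH:3]=[C:9](c2ccco2)[CH2:6][O:5]1`

A furan ring sits on C9, joined through the furan carbon next to the furan oxygen, and it is the one substituent in the molecule. C9 is a reacting atom, so the furan ring stands directly on the site of change. On one side of C9 is C3, which carries one hydrogen and is double-bonded to C9. On the other side is C6, a methylene group bonded to the ring oxygen O5. C3 is bonded onward to C8, a second methylene group, and C8 is bonded to the carbonyl carbon C2. C2 carries its carbonyl oxygen and is bonded to O5, which closes the ring. Read around from the carbonyl carbon, the ring runs C2, C8, C3, C9, C6, O5.

The whole starting material is `O=[C:2]1[CH2:8][CH:3]=[C:9](c2ccco2)[CH2:6][O:5]1`, a six-membered cyclic ester with one carbon-carbon double bond in the ring. The furan is a separate five-membered ring, and none of its bonds is among those that change.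

The step as drawn is `O=[C:2]1[CH2:8][CH:3]=[C:9](c2ccco2)[CH2:6][O:5]1>>O=[C:2]=[O:5].c1coc([C:9]([CH:3]=[CH2:8])=[CH2:6])c1`. Two bonds break, C8-C2 and C6-O5, and the six-membered ring comes apart. C2 departs with O5 and the carbonyl oxygen as carbon dioxide, `O=[C:2]=[O:5]`, and O5-C2 rises to a double bond. The four carbons left behind form an open chain, C8, C3, C9, C6. In that chain C8-C3 rises to a double bond, C9-C6 rises to a double bond, and C3-C9 drops to a single bond. The product is the diene `[CH2:8]=[CH:3][C:9](=[CH2:6])c1ccco1`. C8 and C6 are now its two methylene ends, and C3 keeps its one hydrogen. C9 is an inner carbon of the diene and still carries the furan ring, which comes through unchanged.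

For this reaction's class there is a card, counted over 34 reactions that we computed ourselves; as drawn, each is a retro-hetero-Diels-Alder loss of carbon dioxide from a 3,6-dihydro-2-pyranone to a diene, and each has a path that joins its two ends; all of them start from a 3,6-dihydro-2-pyranone with a group at position 5. A barrier counts from the minimum at the reactant end of the path; all energies are electronic, at ωB97M-V/def2-TZVP//B3LYP-D3(BJ)/def2-SVP in the gas phase. The card's median barrier is 46.3 kcal/mol, and eight of ten of its barriers lie between 44.6 kcal/mol and 47.2 kcal/mol. As an estimate for a member left out, the median of the others has a mean absolute error of 0.8 kcal/mol; for 85% of the members it lies within two kcal/mol. Left out in its turn, this reaction is given 46.3 kcal/mol. The barrier from the calculation itself is 47.4 kcal/mol. Against the card's middle eight tenths this barrier lies over the span's upper end. The estimate is 1.1 kcal/mol too low; this miss is about as large as the card's mean error, 0.8 kcal/mol. At the saddle point, for C8-C2 eight of ten of the card's reactions have 1.77 Å to 1.82 Å, the card estimates 1.79 Å, and the calculation gives 1.80 Å; for C6-O5 eight of ten of the card's reactions have 2.13 Å to 2.18 Å, the card estimates 2.16 Å, and the calculation gives 2.16 Å. Judged by how far the bond changes have come, the transition state is central.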